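Which bonds change in this reaction, and what does each reacting atom bear at the end: `CC[C:3]1(CC)[N:5]=[N:9][C:1](CC#N)(CC#N)[S:6]1>>CC[C:3](CC)=[S+:6][C-:1](CC#N)CC#N.[N:5]#[N:9]`?

Two bonds have to break, C3-N5 and N9-C1, and both belong to the ring on the left. As drawn, from left to right, this step is a loss of dinitrogen from a 2,5-dihydro-1,3,4-thiadiazole to a reactive thiocarbonyl ylide, which goes on to a thiirane in the Barton-Kellogg olefination.

Take the reactant next. It is a neutral five-membered ring, and going round it you meet C3, N5, N9, C1 and S6. N5 and N9 are the two ring nitrogens, joined to each other by a double bond. Each of them has one carbon neighbour in the ring and carries no further group: N5 is bonded to C3, and N9 is bonded to C1. S6 is the ring sulfur, and it bridges those same two carbons. C3 bears two ethyl groups. C1 bears two cyanomethyl groups, each a methylene end joined to a cyano group. Each ring carbon holds four bonds to carbon, nitrogen or sulfur, with no hydrogen on it.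

Breaking C3-N5 and N9-C1 opens the ring at both carbons and releases the nitrogen pair as a separate molecule. In that molecule, dinitrogen, N5 and N9 are joined by a triple bond. In the open-chain product, C3-S6 rises to a double bond and S6 bears a formal positive charge. C1 is now a three-bonded carbon with a formal negative charge. These two formal charges stand on neighbouring atoms, S6 and C1, in a molecule that is neutral as drawn.

In this class one molecule passes through the saddle point; level, geometries and harmonic frequencies: B3LYP-D3(BJ)/def2-SVP; an ideal gas, 298.15 K, 1 atm; barriers count from the reactant at its lowest located minimum. Three terms lead from the electronic barrier to the free energy of activation: zero-point energy, thermal enthalpy, and minus the temperature times the entropy, each as a change. A correction of -4.0 kcal/mol leads from this step's barrier of 33.7 kcal/mol in electronic energy to 29.7 kcal/mol in free energy. The entropy term alone comes to -1.9 kcal/mol: a single molecule keeps its translation and nearly all its rotation on the way to the saddle point. Four in five of 36 counted steps of the class show a correction from -3.5 kcal/mol to -1.8 kcal/mol, median -2.4 kcal/mol; this step's correction lies under that range. A margin of 1.1 kcal/mol around the electronic barrier less 2.4 kcal/mol took in at least four in five of these steps: keep it for a further step. What the median correction gives here, 31.3 kcal/mol, misses the computed 29.7 kcal/mol by 1.6 kcal/mol: outside the margin.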